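The forecaster thought of a closed ring of atoms when it saw the two structures. The step as drawn is `N#CC[C:9](=[CH2:8])[CH2:3][O:7][C:2]#[N:1]>>N#CC[C:9]([CH2:8][N:1]=[C:2]=[O:7])=[CH2:3]`. As drawn, from left to right, this step is a [3,3]-sigmatropic rearrangement of an allylic cyanate or thiocyanate to an isocyanate or isothiocyanate. In the reactant, C3 carries O7, O7 is joined to C2, and C2 is triple-bonded to N1. C9 is double-bonded to C8 and also carries C3 and a cyanomethyl group. To reach the product, O7-C3 breaks and N1-C8 forms. Along with this, C3-C9 rises to a double bond, C9-C8 drops to a single bond, C2-O7 rises to a double bond and N1-C2 drops from a triple to a double bond.

The forecaster reasoned that the six atoms C8, C9, C3, O7, C2 and N1 would form one cyclic array. The forecaster argued that six electrons would reorganise through it with no charge separation and no radical character. The forecaster judged the isocyanate to be considerably more stable than the cyanate. It reasoned that a strong carbon-oxygen double bond would take the place of a weaker carbon-oxygen single bond. A strongly exothermic step should have a transition state nearer the reactant than the product, so the forecaster pictured an early one. The forecaster expected only a slight effect on the barrier from the cyano group on the arm at C9. The bond O7-C3 should be clearly stretched but still short of broken, and N1-C8 should still be the longer of the two. The forecaster concluded with one figure for the barrier and one length for each of these bonds.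

The energies come first. Energies are given in electronic energy at ωB97M-V/def2-TZVP//B3LYP-D3(BJ)/def2-SVP in the gas phase and a barrier is counted from the minimum at the reactant end of the path, unless something else is named. The calculation gives a barrier of 20.5 kcal/mol at ωB97M-V/def2-TZVP//B3LYP-D3(BJ)/def2-SVP in the gas phase, in electronic energy, above the minimum at the reactant end of the path. The blind forecast of 22.0 kcal/mol for the barrier in electronic energy above the minimum at the reactant end of the path at ωB97M-V/def2-TZVP//B3LYP-D3(BJ)/def2-SVP in the gas phase came out 1.5 kcal/mol too high, which counts as a hit. The step as a whole carries a reaction energy of -27.0 kcal/mol at ωB97M-V/def2-TZVP//B3LYP-D3(BJ)/def2-SVP in the gas phase, in electronic energy, between the minima at the two ends of the path.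

Geometry is the next question, beginning with the breaking bond. The optimised path opens with O7-C3 at 1.47 Å at the reactant end of the path. The saddle point then shows O7-C3 at 2.00 Å at the transition state. The forecast of 1.92 Å for O7-C3 came out 0.08 Å too short, which counts as a hit. For the forming bond the computed path has N1-C8 at 1.44 Å at the product end of the path and N1-C8 at 2.40 Å at the transition state. The forecast of 2.10 Å for N1-C8 came out 0.30 Å too short.

Lengths alone leave open how far each bond has changed in electronic terms. By bond order is meant the Wiberg bond order in the IAO basis, by charge the IAO charge, at B3LYP-D3(BJ)/def2-SVP. The two bonds drawn as forming and breaking appear with N1-C8 with a bond order of 0.19 at the transition state and O7-C3 with a bond order of 0.37. Around the ring the saddle point also has C2-O7 with a bond order of 1.51, C3-C9 with a bond order of 1.36 and N1-C2 with a bond order of 2.39. Beside these stands C9-C8 with a bond order of 1.56.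

The atoms at the ends of the two bonds can be followed as well. At one end of the forming bond stands a charge of -0.31 e on N1 at the reactant end of the path, beside a charge of -0.39 e on N1 at the transition state. The other end has a charge of -0.26 e on C8 at the reactant end of the path, beside a charge of -0.15 e on C8 at the transition state. The breaking bond has a charge of -0.29 e on O7 at the reactant end of the path, beside a charge of -0.37 e on O7 at the transition state. Its carbon end has a charge of -0.04 e on C3 at the reactant end of the path, beside a charge of -0.10 e on C3 at the transition state.

How far have the two bonds come? N1-C8 has made 20% of its change in bond order, and O7-C3 has made 57% of its change in bond order. The two forming and breaking bonds have made 38% of their change in bond order on average, with a synchronicity of 0.51 at the transition state. The path has a single stage. As for the sequence, along the path N1-C8 lags behind O7-C3. There remains the place of the saddle point on the path. The blind forecast that the transition state would be early holds: the transition state is early.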